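In the reactant `[H]/N=[C:7](\N)[N:3](O)N/[CH:1]=[N:9]\C` the amidine carbon C7 carries an imino group and an amino group and is bonded to N3. N3 in turn bears a hydroxyl group and is joined through an amino nitrogen to C1. C1 is a carbon with one hydrogen, drawn with a double bond to N9, and N9 carries a methyl group. In the product `[H]/N=[C:7](\N)[N:9](C)[C@H:1]1N[N:3]1O` the amidine carbon sits on N9, while C1, the amino nitrogen and N3 make up a ring of three atoms, with the hydroxyl group still on N3. Reading the two drawings against each other gives the list of changes. N3-C1 forms, C7-N9 forms, N3-C7 breaks, and C1-N9 drops to a single bond. Nothing leaves the molecule, and the reacting atoms C1, N3, C7 and N9 form a ring of four atoms at the transition state.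

From the structures alone, the forecaster reasoned that C7 should be open to attack at carbon and that the lone pair on N9 could reach it. It therefore expected the bond from N9 to C7 to be made while N3 was still attached, and it expected the bond from N3 to C7 to let go only afterwards. The forecaster pictured the freed N3 then swinging onto C1, so that the path would show two distinguishable stages over a single saddle point. The forecaster argued that a small ring with two adjacent nitrogens should be costly to build, so that the product would lie above the reactant and the transition state would resemble the product. The forecaster concluded that the barrier should be high.

Two conventions are needed to follow the path: the bond orders are of Wiberg's kind, in the IAO basis, and energies are given in electronic energy at B3LYP-D3(BJ)/def2-SVP in the gas phase, unless something else is named, and a barrier is counted from the minimum at the reactant end of the path. The place to look near the reactant end is the contact between N3 and C1, set against the two bonds at C7: at 25% of the stretch of the path in which the bonds change the electronic energy at B3LYP-D3(BJ)/def2-SVP in the gas phase is 66.8 kcal/mol above the minimum at the reactant end of the path, with N3-C1 at 1.62 Å (bond order 0.53), C7-N9 at 2.47 Å (0.05), N3-C7 at 1.49 Å (0.86). On the sequence of the ring closure and the transfer, along the path N3-C1 changes before C7-N9, and along the path N3-C1 changes before N3-C7. The forecast that N3 would swing onto C1 only after being freed from C7 does not hold. For the two bonds at C7, the blind forecast that C7-N9 would change before N3-C7 along the path stays open: the calculation does not settle it. The forecast that the path would run in two stages does not hold: along the path the bonds change in one stage.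

What to look at next is the top of the profile. The saddle point stands as a 77.3 kcal/mol barrier in electronic energy above the minimum at the reactant end of the path at B3LYP-D3(BJ)/def2-SVP in the gas phase. A single-point energy on the same geometry yields a 73.6 kcal/mol barrier in electronic energy above the minimum at the reactant end of the path at ωB97M-V/def2-TZVP//B3LYP-D3(BJ)/def2-SVP in the gas phase. Regarding the height, the blind forecast of 39.0 kcal/mol for the barrier in electronic energy above the minimum at the reactant end of the path at B3LYP-D3(BJ)/def2-SVP in the gas phase came out 38.3 kcal/mol too low. Concerning its location, the transition state comes at 54% of the stretch of the path in which the bonds change, and the blind forecast that the transition state would be late does not hold: judged by how far the bond changes have come, the transition state is central.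

Beyond the saddle point the attention goes to C7 and its two nitrogen partners, N9 and N3: at 75% of the stretch of the path in which the bonds change the electronic energy at B3LYP-D3(BJ)/def2-SVP in the gas phase is 66.8 kcal/mol above the minimum at the reactant end of the path, with N3-C1 at 1.41 Å (bond order 0.94), C7-N9 at 1.61 Å (0.80), N3-C7 at 1.85 Å (0.33).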